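The forecaster could see the structures and the bonds that change, and no number at all. The step as drawn: `C1(=CC(=O)[C@@H]2[C@@]3(C)CCCC(C)(C)[C@@H:9]3[C@@H:1]([O:8][C:7](C)=[O:6])C[C@@]2(c2c1ccc(C)c2O)C)C>>[O:8]=[C:7](C)[OH:6].[C:9]12[C@]([C@@H]3[C@](C)(C[CH:1]=2)c2c(C(C)=CC3=O)ccc(c2O)C)(C)CCCC1(C)C`. The reaction is a loss of acetic acid from an acetate. What can anyone read from that drawing alone? In the reactant, C1 carries the acetate through O8. C7 is the carbonyl carbon of that acetate, O6 is its carbonyl oxygen, and C9 is the ring carbon next to C1, bearing H9. Three bonds are marked: O6-H9 forms, while O8-C1 and C9-H9 break. On the product side, C7-O6 becomes a single bond, C7-O8 becomes a double bond, and C1-C9 rises to a double bond. The drawing withholds every energy and every length. Three things have to be known: the height of the barrier, and the lengths of O8-C1 and C9-H9 at the saddle.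

The forecaster pictured C1 with carbocation character and the acetate with growing negative charge. It reasoned that a secondary centre at C1 would stabilise this polarised arrangement. The forecaster thought that the departure of the acetate from its tight surroundings would lower the barrier. It expected the rigid ring system to raise the barrier, since the acetate would reach H9 less easily. It also expected that flattening C1 and C9 inside their ring would cost energy. The forecaster concluded that these effects would largely offset each other. The forecaster expected O8-C1 to be stretched heavily, since it pictured an ion-pair-like transition state. It expected C9-H9 to be stretched only moderately, with H9 somewhat closer to carbon than to oxygen.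

Those are reasoned guesses, so what can test them? The energies and coordinates were produced by OrbMol v2, which is a neural network potential. The potential imitates ωB97M-V/def2-TZVPD. The electronic energies were corrected by a small network trained on similar steps at the potential's target DFT level. Barriers count from the reactant-side minimum, in gas-phase electronic energy. How large is the barrier, then? The calculation arrives at a barrier of 41.4 kcal/mol. The blind forecast of 44.0 kcal/mol for the barrier ended up 2.6 kcal/mol too high. And what does the whole step yield in energy? It carries a reaction energy that comes to -1.8 kcal/mol between the two end minima, with the products still together as one complex. The barrier belongs to a single initial conformer.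

The bonds need the same scrutiny, and for them one definition has to be fixed: Wiberg bond orders were taken from GFN2-xTB. What length does the breaking carbon-oxygen bond reach? The calculation sets O8-C1 at 1.46 Å in the path's first minimum beside O8-C1 measuring 2.12 Å at the saddle point. The forecast of 2.15 Å for O8-C1 came out 0.03 Å too long. A length alone describes one bond, so what of its neighbours in the acetate? The computed saddle point shows a bond order of 0.24 for O8-C1, beside a bond order of 1.49 for C7-O8 and a bond order of 1.43 for C7-O6. In the ring, it shows a bond order of 1.35 for C1-C9.

That leaves H9, the atom shared between two bonds. Where does it stand relative to O6? The acid in the products has O6-H9 at 0.97 Å at the product end of the path, and the saddle point has an O6-H9 separation of 1.44 Å in the transition state. The bond orders on the two sides of H9 are a bond order of 0.26 for O6-H9 and a bond order of 0.51 for C9-H9. One length remains to be asked about, that of the bond to C9. The reactant has C9-H9 of length 1.10 Å at the start of the path, and the saddle point has C9-H9 of length 1.25 Å in the transition state. The guess of 1.28 Å for C9-H9 lay 0.03 Å too long. The electronic energies include no zero-point energy, and a hydrogen moves in this step.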